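The case is a four-carbon diene closing to a cyclobutene, and the drawn structures say a good deal about the groups at the reacting atoms. In the reactant `C/[CH:7]=[C:2](/N)[C:5](N)=[CH2:6]` the two inner carbons, C2 and C5, each carry an amino group and are joined by a single bond. The outer carbons differ: C6 is an unsubstituted methylene end, while C7 carries one hydrogen and a methyl group. In the product `C[C@H:7]1[CH2:6][C:5](N)=[C:2]1N` the same four carbons make up the ring, the amino groups sit on the ring's double bond, and C7 has become a stereocentre that still holds its methyl group.

Four bonds change. C7-C6 forms and closes the ring. C2-C7 drops to a single bond, C5-C6 drops to a single bond, and C2-C5 rises to a double bond. The reacting atoms form a ring of four atoms at the transition state, so every ring bond of the product takes part.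

Three questions remain open once the drawings have been read. How far apart do C7 and C6 stand at successive places on the path, and what does each place cost in energy? Where on the path does the transition state lie? How high is the barrier?

Two conventions apply throughout: the bond orders are of Wiberg's kind, in the IAO basis, and the level is B3LYP-D3(BJ)/def2-SVP in the gas phase and the energies are given in electronic energy, unless something else is named; a barrier is counted from the minimum at the reactant end of the path.

The thing to look at on the way up is the gap between the methylene end and the methyl-bearing carbon, together with whatever bond order has appeared across it. The calculation shows that 26% into the stretch of the path in which the bonds change, the electronic energy at B3LYP-D3(BJ)/def2-SVP in the gas phase stands at 31.7 kcal/mol above the minimum at the reactant end of the path; C7-C6 is 2.46 Å long (bond order 0.21).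

Next comes the position of the saddle point. According to the calculation, the transition state comes at 58% of the stretch of the path in which the bonds change, and judged by how far the bond changes have come, the transition state is central. As to the progress of the ring-closing bond itself, C7-C6 is half changed at 54% of the stretch of the path in which the bonds change. On the form of the profile, the calculation indicates that the path has a single stage.

The height of the saddle point comes out of the calculation as a 44.2 kcal/mol barrier in electronic energy above the minimum at the reactant end of the path at B3LYP-D3(BJ)/def2-SVP in the gas phase. A single-point evaluation on the same geometries gives a 45.5 kcal/mol barrier in electronic energy above the minimum at the reactant end of the path at ωB97M-V/def2-TZVP//B3LYP-D3(BJ)/def2-SVP in the gas phase.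

What is left is the product side of the path, where the matter of interest is again the separation of C7 and C6 and the energy that goes with it. Close to the end of the stretch, the calculation places the system as follows in the ring: 96% into the stretch of the path in which the bonds change, the electronic energy at B3LYP-D3(BJ)/def2-SVP in the gas phase stands at 24.9 kcal/mol above the minimum at the reactant end of the path; C7-C6 is 1.79 Å long (bond order 0.91).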